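We start at the reactant end of the path, with the two partners drawn side by side on the board: `CC[C:7]#[N+:1][CH2-:2].C/[N:3]=[CH:8]/CC(F)F>>CC[C:7]1=[N:1][CH2:2][N:3](C)[C@H:8]1CC(F)F`. Take the left-hand molecule. Its chain runs from the ethyl group on C7 through a triple bond to N1, which carries a formal positive charge, and on to C2, a methylene end with a formal negative charge. The right-hand molecule has a methyl group on N3, a double bond from N3 to C8, and a difluoroethyl group on C8.

Now we read across the arrow. In the drawn product C7 is double-bonded to N1, N1 is joined to C2, C2 to N3, N3 to C8, and C8 closes back on C7. The drawn product holds a five-membered ring. Two bonds form, C7-C8 and C2-N3. C8-N3 drops to a single bond. The ethyl, methyl and difluoroethyl groups stay where they are drawn.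

As drawn, from left to right, this step is a 1,3-dipolar cycloaddition of a nitrile ylide to an imine.

Three things stay open for us on the board: where the transition state lies, how high it stands, and how far the two forming bonds have come there. So we walk the path. For the numbers on this walk, the level is B3LYP-D3(BJ)/def2-SVP in the gas phase and the energies are given in electronic energy, unless something else is named; a barrier is counted from the complex of the two partners. For the bonds, by bond order is meant the Wiberg bond order in the IAO basis, by charge the IAO charge.

Look at the pairs C7 and C8, C2 and N3: 3% into the stretch of the path in which the bonds change, the electronic energy at B3LYP-D3(BJ)/def2-SVP in the gas phase stands at 4.1 kcal/mol above the complex of the two partners; C7-C8 is 2.62 Å long (bond order 0.08), C2-N3 is 2.93 Å long (0.05).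

Where does the transition state lie? The transition state lies at 43% of the stretch of the path in which the bonds change.

And how high does it stand over the complex of the two partners? The calculation finds a barrier of 8.7 kcal/mol in electronic energy above the complex of the two partners at B3LYP-D3(BJ)/def2-SVP in the gas phase. Beside it stands a barrier of 10.1 kcal/mol in electronic energy above the complex of the two partners at ωB97M-V/def2-TZVP//B3LYP-D3(BJ)/def2-SVP in the gas phase.

How far have the two forming bonds come at this saddle point? The two forming bonds have made 27% of their change in bond order at the transition state, on average: by that measure (under 40% early, over 60% late) it is early; where it lies on the way, in per cent of the stretch, is another measure. The path runs in one stage.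

Now we return to C7-C8 and C2-N3, the two new bonds: 77% into the stretch of the path in which the bonds change, the electronic energy at B3LYP-D3(BJ)/def2-SVP in the gas phase stands at 12.6 kcal/mol below the complex of the two partners; C7-C8 is 1.80 Å long (bond order 0.80), C2-N3 is 2.00 Å long (0.69). The point at 77% of that stretch is not the path's end: its energy stands 43.6 kcal/mol above the minimum at the product end of the path. The calculation gives a reaction energy of -56.2 kcal/mol in electronic energy between the minima at the two ends of the path at B3LYP-D3(BJ)/def2-SVP in the gas phase.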